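Which bonds between the labelled atoms are broken and which change their order in `COC(=O)[C:3]1=[C:6](c2ccccc2Cl)[N:10](C)[C:7](=[O:8])[C:1]1=[O:5]>>COC(=O)[C:3](/[C:6](c1ccccc1Cl)=[N:10]/C)=[C:1]=[O:5].[C-:7]#[O+:8]`, and where does the barrier of this step stand among the steps of its class? The step drawn here, read from left to right, is a loss of carbon monoxide from a pyrrole-2,3-dione to an imidoylketene.

N10-C7 and C7-C1 have to be broken; these two bonds hold C7 in the ring, and no bond forms between atoms that were apart. The reactant `COC(=O)[C:3]1=[C:6](c2ccccc2Cl)[N:10](C)[C:7](=[O:8])[C:1]1=[O:5]` has one ring of five atoms, running C3, C6, N10, C7, C1 and back to C3. C7 is an amide carbonyl carbon: it is joined to N10 and C1 and carries O8 by a double bond. C1 is a ketone carbon, joined to C7 and C3 and double-bonded to O5. The one carbon-carbon double bond of the ring is C3-C6. C3 carries the methyl ester group, C6 carries a phenyl ring with a chlorine ortho to the point of attachment, and N10 carries a methyl group. Breaking N10-C7 and C7-C1 opens the ring and sets C7 free with O8 as carbon monoxide, `[C-:7]#[O+:8]`, in which C7-O8 is a triple bond. In the same step N10-C6 rises to a double bond, C1-C3 rises to a double bond, and C3-C6 drops to a single bond. The open chain that remains, `C/[N:10]=[C:6](/[C:3](=[C:1]=[O:5])C(=O)OC)c1ccccc1Cl`, has a ketene unit running from C3 through C1 to O5, and C3 keeps the ester group.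

Both barriers are electronic energies in the gas phase, counted from the reactant at its lowest located minimum, on geometries from B3LYP-D3(BJ)/def2-SVP. From M06-2X/def2-TZVP to ωB97M-V/def2-TZVP this step's barrier goes from 42.9 kcal/mol to 43.1 kcal/mol: by +0.2 kcal/mol. Its class, 176 steps computed alike, has a median of +0.1 kcal/mol for that change, with eight of ten from -0.3 kcal/mol to +0.5 kcal/mol: this step lies inside that span. A small median move, +0.1 kcal/mol: what counts on a next step of this class computed alike is the allowance, 0.4 kcal/mol around the barrier at M06-2X/def2-TZVP with the median added: it held in eight of ten or more of these steps. On this step itself 42.9 kcal/mol with the median added gives 43.0 kcal/mol, 0.1 kcal/mol from the 43.1 kcal/mol at ωB97M-V/def2-TZVP: within that allowance; without the median added the miss is 0.2 kcal/mol; this step is itself among the 176 steps counted.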